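`[H]/N=[CH:6]\[C:8](N)=N\[H].C[NH:1]C`

The bonds H1-C6, N1-C8, N1-H1 and C8-C6 are the ones to make and break in `[H]/N=[CH:6]\[C:8](N)=N\[H].C[NH:1]C>>[H]/N=[C:8](\N)[N:1](C)C.N=[CH2:6]`. The class of this step gathers steps that start from two molecules, drawn from a public data set and recomputed alike, in each of which, as here, a carbon-hydrogen bond forms, a carbon-nitrogen bond forms, a carbon-carbon bond breaks and a hydrogen-nitrogen bond breaks. The sorting looks at the changing bonds and at which of them share an atom, at nothing beyond in the molecules; the members hold up to 10 non-hydrogen atoms. What are the two molecules? One is an amidine: C8 bears an amino group and a doubly bonded imine nitrogen, and its remaining neighbour is C6, which bears one hydrogen and a second doubly bonded imine nitrogen. The other is dimethylamine, where N1 bears two methyl groups and H1. Which bonds are lost? N1-H1 breaks, and C8-C6 breaks, which parts the two carbons of the amidine. Which bonds are new? N1-C8 forms, putting the amine nitrogen on C8, and H1-C6 forms, putting the hydrogen from N1 on C6. At the saddle point the reacting atoms N1, H1, C6 and C8 form a ring of four atoms. And what comes out? C8 now bears three nitrogens, N1 among them, in a guanidine whose N1 carries the two methyl groups and no hydrogen. C6 now bears two hydrogens and its imine nitrogen, in methanimine, a separate molecule. Barriers from the separated molecules, in electronic energy, in the gas phase, on geometries optimised at B3LYP-D3(BJ)/def2-SVP. -7.2 kcal/mol: by so much this step's barrier moves from B3LYP/def2-SVP, 73.1 kcal/mol, to B3LYP-D3(BJ)/def2-SVP, 65.9 kcal/mol. Eight of ten of the 90 steps of its class computed alike show a move between -7.7 kcal/mol and -4.5 kcal/mol, with a median of -6.2 kcal/mol: this step lies inside that span. For a next step computed alike expect the barrier at B3LYP-D3(BJ)/def2-SVP within 1.7 kcal/mol of its barrier at B3LYP/def2-SVP plus the class's median: in the class itself that held for eight of ten or more of the steps. For this step the sum of 73.1 kcal/mol and the median is 66.9 kcal/mol; the barrier at B3LYP-D3(BJ)/def2-SVP is 65.9 kcal/mol, 1.0 kcal/mol away, within the allowance; without the median the distance is 7.2 kcal/mol. This step belongs to the 90 steps counted.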